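`C(=O)(Nc1cc2c([n:5][c:6]([nH:4]2)[NH:8][C:7]([c:3]2[nH]c(c([cH:1]2)Br)Br)=[O:9])cc1)CC(=O)OC`

A: Next to C7-N8 sit a pyrrole ring bearing two bromine atoms, on the C7 side, and a benzimidazole ring, on the N8 side. `C(=O)(Nc1cc2c([n:5][c:6]([nH:4]2)[NH:8][C:7]([c:3]2[nH]c(c([cH:1]2)Br)Br)=[O:9])cc1)CC(=O)OC`

B: The step is a turn around the carbon-nitrogen bond of an N-aryl amide.

A: C7 carries O9 and C3 of the pyrrole, N8 carries H8 and C6 of the benzimidazole, and H4 sits on the ring nitrogen bonded to C6. Where do the numbers come from?

B: The neural network potential OrbMol v2 produced structures and energies.

A: What did the forecast reason from the drawing alone?

B: The forecaster took the start as the ordinary trans amide, with C6 syn to O9 and H8 pointing away, and saw H4 reaching O9 to form a hydrogen-bonded ring that held the system flat. Turning about C7-N8 had to give up both that contact and the amide's double-bond character, which argued for a barrier above that of a plain anilide. Against this, the forecaster reasoned that C6 competed for the electrons of N8, that the electron-rich pyrrole shared the carbonyl, and that N8 could still pass its lone pair into the benzimidazole ring at the saddle, all pointing to a moderate barrier. The end form was judged the cis amide, with the heteroaryl ring crowded against the pyrrole and the H4 contact lost, though the pyrrole hydrogen might partly make up for it by reaching toward N5, and it was placed uphill of the start. At the saddle, C7-N8 was pictured as losing its partial double bond and stretching almost to a single bond.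

A: How does the path run?

B: C6 and H8 trade places: C6 is on the side of O9 in the form it leaves, H8 in the form it reaches. At the saddle point C6 and H8 straddle the carbonyl plane and lean toward O9. The torsion O9-C7-N8-H8 goes from about 180° through 66° at the saddle to about 15°. In the form it leaves the torsion angle O9-C7-N8-C6 is about 0°, at the saddle point -60°, in the form it reaches about -175°.

A: What happens at the axis?

B: At the transition state C7-N8 stands at 1.45 Å; it is 1.36 Å in the form it leaves and 1.37 Å in the form it reaches. For the axis at the saddle point the guess, 1.45 Å, equals what was computed. The sum of the three bond angles at N8 goes from 360° in the form it leaves to about 335° at the saddle and to 359° in the form it reaches.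

A: And the contact from H4?

B: The distance H4···O9 moves from 2.1 Å in the form it leaves to 3.3 Å in the transition structure and to 4.2 Å in the form it reaches.

A: Does anything else move?

B: The group joined through C6-N8 turns as well. In the form it leaves the departure from flat about C6-N8 is about 0°, at the transition state about 40°, in the form it reaches about 70°. The twist about C7-C3 (zero when flat) moves from about 0° through about 0° in the transition state to about 15°.

A: What about the energies?

B: The measure is gas-phase electronic energy, from the starting minimum. The path crosses a 17.7 kcal/mol barrier. The path was traced from a single initial conformer. For the barrier the forecast stood at 18.0 kcal/mol, 0.3 kcal/mol too high. Counted from the start, the final form is 7.8 kcal/mol higher. The forecast of 6.0 kcal/mol for end minus start came out 1.8 kcal/mol too low. The profile also carries a return barrier of 9.9 kcal/mol.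

A: What limits the picture?

B: Just one of the two ways over the top was calculated.

A: What stands behind those energies?

B: The potential was built to copy ωB97M-V in def2-TZVPD.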